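The forecaster saw two drawn molecules, the list of bonds that change, and the name of the method. It saw no geometry, no energy and no charge from the calculation.

What is there to read off the drawings? Partner A is `N[CH:2]=[O:4]`, which bears C2 and O4, and partner B is `[CH:3]#[C:1]O`, which bears C1 and C3. In `N[CH:2]=[O:4]` an amino group sits on C2, which is double-bonded to O4. In `O[C:1]#[CH:3]` a hydroxyl group sits on C1, and C3 is the terminal carbon of the triple bond. The product `N[C@H:2]1[O:4][C:1](O)=[CH:3]1` is a four-membered ring. C2-C3 forms and O4-C1 forms. C2-O4 drops to a single bond. The triple bond between C1 and C3 is drawn as a double bond in the product.

How high would the barrier be? The forecaster reasoned that closing two pi systems into such a small ring should be costly. It thought that the polarization of both molecules would keep the cost within reach. The forecaster argued that the amino group should blunt the electrophilic character of C2, and that this would push the barrier up somewhat.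

Which lengths would the saddle point show? The forecaster reasoned that the hydroxyl group should push electron density onto C3. It expected C3 to attack C2 as the nucleophilic end of the alkyne. The closure at oxygen was expected to wait until positive charge had built up at C1. The forecaster concluded that the carbon-carbon contact should be the shorter of the two, and that the oxygen-carbon contact would still be extended.

Where on the path would the saddle point lie? The forecaster expected it roughly midway between the two ends.

Now the calculation, beginning with geometry. The reacting atoms form a ring of four atoms at the saddle point, and the vibration that carries the system across it has a single imaginary frequency of 308i cm-1. For the carbon-carbon contact the optimised structure has a C2-C3 distance of 2.51 Å at the transition state. The forecast of 2.02 Å for C2-C3 came out 0.49 Å too short.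

The other new bond comes next. The same structure shows an O4-C1 distance of 1.54 Å. On this length, the forecast of 2.32 Å for O4-C1 came out 0.78 Å too long.

How far have the two bonds come? A word on terms is needed here: by bond order is meant the Wiberg bond order in the IAO basis, by charge the IAO charge, at B3LYP-D3(BJ)/def2-SVP. In these terms C2-C3 has made 18% of its change in bond order at the transition state, and O4-C1 has made 64% of its change in bond order. As a mean, the two forming bonds have made 41% of their change in bond order on average. As to the place of the saddle point on the path, the blind forecast that the transition state would be central holds: the saddle point is central.

What does each molecule pay to reach this shape? The convention for the energies: what follows is electronic energy at ωB97M-V/def2-TZVP on geometries from B3LYP-D3(BJ)/def2-SVP in the gas phase wherever nothing else is named, with each barrier counted from the separated molecules. Splitting the saddle point into its two fragments, the electronic distortion energy of partner A at B3LYP-D3(BJ)/def2-SVP in the gas phase, 6.2 kcal/mol, is smaller than that of partner B, 52.5 kcal/mol. Against these costs stands an electronic interaction energy of -22.2 kcal/mol between the two distorted partners at the transition state at B3LYP-D3(BJ)/def2-SVP in the gas phase.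

That leaves the height of the barrier. On the geometry's own level one finds a barrier in electronic energy above the separated molecules at B3LYP-D3(BJ)/def2-SVP in the gas phase that comes to 36.6 kcal/mol. The refined energy yields a barrier in electronic energy above the separated molecules at ωB97M-V/def2-TZVP//B3LYP-D3(BJ)/def2-SVP in the gas phase that comes to 37.5 kcal/mol. The blind forecast of 36.0 kcal/mol for the barrier in electronic energy above the separated molecules at ωB97M-V/def2-TZVP//B3LYP-D3(BJ)/def2-SVP in the gas phase came out 1.5 kcal/mol too low, which counts as a hit.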